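The reactant `[CH2:3]=[CH:5]/[CH:4]=[CH:8]\[C:7](=[O:1])C=O` is a conjugated chain of six atoms. At one end stands the ketone oxygen O1 on carbon C7, and C7 also carries a formyl group that takes no part in the bond changes. From C7 the chain runs through C8, C4 and C5 to the terminal methylene carbon C3, and the double bond between C8 and C4 is drawn cis. In the product `O=C[C:7]1=[CH:8][CH:4]=[CH:5][CH2:3][O:1]1` the two ends of the chain are joined, so a six-membered ring with one oxygen is closed, and the formyl group still sits on C7.

Only one bond is new: C3-O1 forms. As drawn, C3-C5 drops to a single bond, C5-C4 rises to a double bond, C4-C8 drops to a single bond, C8-C7 rises to a double bond, and C7-O1 drops to a single bond. Nothing breaks outright.

The forecaster reasoned that a step which only forms one bond and shifts the double bonds round a cycle should run without an intermediate. The forecaster argued that the cis double bond already brings C3 close to O1, and it reasoned that the formyl group would end up conjugated with the new double bond of the product. The barrier was therefore expected to lie somewhat under that of an unsubstituted chain of this kind. The forecaster assumed that the reaction is close to thermoneutral, so the saddle point should sit midway between the two ends.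

Two conventions come before the numbers: by bond order is meant the Wiberg bond order in the IAO basis, and the level is B3LYP-D3(BJ)/def2-SVP in the gas phase and the energies are given in electronic energy, unless something else is named; a barrier is counted from the minimum at the reactant end of the path. The quantity to watch along the path is the distance between the methylene carbon and the ketone oxygen. Near the start of the stretch, at 4% of the stretch of the path in which the bonds change the electronic energy at B3LYP-D3(BJ)/def2-SVP in the gas phase is 10.2 kcal/mol above the minimum at the reactant end of the path, with C3-O1 at 2.33 Å (bond order 0.11). Where is the top of the profile? In the calculation the transition state lies at 43% of the stretch of the path in which the bonds change. On that position, the blind forecast that the transition state would be central does not hold: judged by how far the bond changes have come, the transition state is early. The climb to this point comes out as a 15.0 kcal/mol barrier in electronic energy above the minimum at the reactant end of the path at B3LYP-D3(BJ)/def2-SVP in the gas phase. A single-point energy on the same geometry yields a 15.4 kcal/mol barrier in electronic energy above the minimum at the reactant end of the path at ωB97M-V/def2-TZVP//B3LYP-D3(BJ)/def2-SVP in the gas phase. As for the height, the blind forecast of 24.0 kcal/mol for the barrier in electronic energy above the minimum at the reactant end of the path at B3LYP-D3(BJ)/def2-SVP in the gas phase was 9.0 kcal/mol too high.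

Beyond the saddle point the thing to look at is again the new carbon-oxygen contact, now on the product side of the profile. There at 75% of the stretch of the path in which the bonds change the electronic energy at B3LYP-D3(BJ)/def2-SVP in the gas phase is 7.0 kcal/mol above the minimum at the reactant end of the path, with C3-O1 at 1.70 Å (bond order 0.75). What remains is the form of the profile as a whole. The blind forecast that the path would run in one stage holds: the path runs in one stage.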